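We begin at the reactant end of the path, before any bond has started to change, with the step as drawn: `COc1cccc([C@@H:8]([CH:9]=[CH2:5])[O:6][C:4]#[N:7])c1>>COc1cccc(/[CH:8]=[CH:9]/[CH2:5][N:7]=[C:4]=[O:6])c1`. As drawn, from left to right, this step is a [3,3]-sigmatropic rearrangement of an allylic cyanate or thiocyanate to an isocyanate or isothiocyanate.

The reactant is a single molecule, and all the reacting atoms lie in one chain. Start at the benzene ring, which carries a methoxy group and, meta to it, the stereocentre C8. C8 bears one hydrogen, that ring, the oxygen O6 and the alkene carbon C9. C9 bears one hydrogen and is doubly bonded to C5, a terminal methylene carbon with two hydrogens. Apart from O6, the benzene ring is the one group beyond hydrogen on the three carbons C8, C9 and C5. From C8 the chain also runs through O6, which is singly bonded to C4, and C4 is triply bonded to N7. C4 and N7 make up the cyano group of the cyanate, and neither carries a hydrogen or any further group. The chain C5, C9, C8, O6, C4, N7 has six atoms, with C5 and N7 at its two ends.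

Reading across the arrow, the new bond N7-C5 forms between those two end atoms, and O6-C8 breaks, which detaches the oxygen from the carbon bearing the benzene ring. One bond thus forms and one breaks. The remaining four bonds of the chain change order: C4-O6 rises to a double bond, N7-C4 drops to a double bond, C8-C9 rises to a double bond and C9-C5 drops to a single bond. At the saddle point the reacting atoms form a ring of six atoms: N7, C4, O6, C8, C9 and C5.

In the product, C5 is a methylene carbon bonded to C9 and N7. N7, C4 and O6 make up the isocyanate group, and C4 again carries no hydrogen. C8 and C9 each bear one hydrogen, and their double bond is drawn E, with the benzene ring still on C8 and its methoxy group unchanged. C8 is no longer a stereocentre.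

How far a bond has come means the share that it has made of its change in Wiberg bond order between the path's two ends; energies are electronic, at B3LYP-D3(BJ)/def2-SVP, in the gas phase, counted from the minimum at the reactant end of the path. 9.3 kcal/mol is the barrier, -34.4 kcal/mol the reaction energy. The saddle point has N7-C5 at 2.67 Å (bond order 0.11) and O6-C8 at 2.00 Å (bond order 0.36). The 162 steps of its class, computed alike, have a median of 38% for how far the two forming and breaking bonds have come at the saddle point, and eight of ten lie between 34% and 41%; here it is 34% on the mean: this step lies at the lower edge of that span, within a point of its end. Halved at the median of their reaction energies, -29.8 kcal/mol, these steps show a median of 36% at the saddle points of the more downhill half and of 40% in the other half: in this class the bonds have come less far at the saddle points of the more downhill steps; this step is of the more downhill half. Three classes computed alike, in the order of their median reaction energies, each with that median and with the median of how far the bonds have come at its saddle points: a retro-Diels-Alder loss of dinitrogen from the bicyclic adduct of an azine and an alkene, 196 steps: -35.2 kcal/mol, 39%; this step's class, 162 steps: -29.8 kcal/mol, 38%; a Diels-Alder reaction of an azine with an alkene, 210 steps: -7.0 kcal/mol, 42%. Eight of ten or more of the steps of this step's class keep within 4 points of its median; allow for as much on a next step of the class; less far the more downhill that next step is. For steps of this kind the more reliable ωB97M-V/def2-TZVP puts the reaction energy about 6 kcal/mol higher than B3LYP-D3(BJ)/def2-SVP does, which would make it about -28 kcal/mol for this step. ωB97M-V/def2-TZVP also gives this step a barrier of 15.1 kcal/mol. At ωB97M-V/def2-TZVP the median reaction energy for this step's class would be about -24 kcal/mol in place of -29.8 kcal/mol. At ωB97M-V/def2-TZVP the median reaction energy for the Diels-Alder reaction of an azine with an alkene would be about -13 kcal/mol in place of -7.0 kcal/mol.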